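Which groups sit on the ring of `O=[N+]([O-])c1cccc(-[n:7]2[c:6](=O)[o:4][c:5](-c3ccccc3)[n:1]2)c1`? It is a five-membered ring of N7, C6, O4, C5 and N1. N7 carries a phenyl ring with a nitro group at its meta position, C5 carries a plain phenyl group, and C6 carries the carbonyl oxygen. The reaction as drawn is `O=[N+]([O-])c1cccc(-[n:7]2[c:6](=O)[o:4][c:5](-c3ccccc3)[n:1]2)c1>>O=[C:6]=[O:4].O=[N+]([O-])c1cccc([N-:7][N+:1]#[C:5]c2ccccc2)c1`. The step drawn here, read from left to right, is a loss of carbon dioxide from a 1,3,4-oxadiazol-2(3H)-one to a nitrile imine. Two bonds have to break, C5-O4 and N7-C6, and C6-O4 rises to a double bond in the carbon dioxide, while N1-C5 rises to a triple bond in the nitrile imine.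

The saddle point and the minima on both sides were optimised at B3LYP-D3(BJ)/def2-SVP; every other level here is a single point on those structures. Two things have to be known before anyone quotes a barrier for this step. How high is it at the level of the geometries, and what does each other level give for the barrier and for the reaction energy? Unless something else is named, an energy here is an electronic energy at B3LYP-D3(BJ)/def2-SVP in the gas phase, and a barrier is counted from the reactant at its lowest located minimum. For the saddle point, the calculation finds a barrier in electronic energy above the reactant at its lowest located minimum at B3LYP-D3(BJ)/def2-SVP in the gas phase that comes to 52.4 kcal/mol. The step carries a 41.8 kcal/mol reaction energy in electronic energy between the separate, relaxed molecules of the two sides at B3LYP-D3(BJ)/def2-SVP in the gas phase.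

Can one number stand for the step? A sceptic asks for the other levels, one at a time. The first single point on those geometries brings a barrier in electronic energy above the reactant at its lowest located minimum at M06-2X/6-31G(d)//B3LYP-D3(BJ)/def2-SVP in the gas phase that comes to 61.2 kcal/mol. For the two sides it brings a 49.7 kcal/mol reaction energy in electronic energy between the separate, relaxed molecules of the two sides at M06-2X/6-31G(d)//B3LYP-D3(BJ)/def2-SVP in the gas phase. Going from B3LYP-D3(BJ)/def2-SVP to M06-2X/6-31G(d)//B3LYP-D3(BJ)/def2-SVP, in electronic energy in the gas phase, raises the barrier, counted from the reactant at its lowest located minimum, by 8.8 kcal/mol.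

What happens when the basis set alone changes? Next comes a barrier in electronic energy above the reactant at its lowest located minimum at M06-2X/def2-TZVP//B3LYP-D3(BJ)/def2-SVP in the gas phase that comes to 58.0 kcal/mol. Beside it stands a 42.2 kcal/mol reaction energy in electronic energy between the separate, relaxed molecules of the two sides at M06-2X/def2-TZVP//B3LYP-D3(BJ)/def2-SVP in the gas phase. Going from B3LYP-D3(BJ)/def2-SVP to M06-2X/def2-TZVP//B3LYP-D3(BJ)/def2-SVP, in electronic energy in the gas phase, raises the barrier, counted from the reactant at its lowest located minimum, by 5.7 kcal/mol.

And with another functional on that same basis set? On the same geometries, the next single point yields a barrier in electronic energy above the reactant at its lowest located minimum at PBE0-D3(BJ)/def2-TZVP//B3LYP-D3(BJ)/def2-SVP in the gas phase that comes to 57.2 kcal/mol. The two sides are then set apart by a 43.4 kcal/mol reaction energy in electronic energy between the separate, relaxed molecules of the two sides at PBE0-D3(BJ)/def2-TZVP//B3LYP-D3(BJ)/def2-SVP in the gas phase. Going from B3LYP-D3(BJ)/def2-SVP to PBE0-D3(BJ)/def2-TZVP//B3LYP-D3(BJ)/def2-SVP, in electronic energy in the gas phase, raises the barrier, counted from the reactant at its lowest located minimum, by 4.8 kcal/mol.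

Two range-separated functionals remain to be asked. The first of them returns a barrier in electronic energy above the reactant at its lowest located minimum at ωB97X-D/def2-TZVP//B3LYP-D3(BJ)/def2-SVP in the gas phase that comes to 57.7 kcal/mol. Its figure for the two sides is a 41.2 kcal/mol reaction energy in electronic energy between the separate, relaxed molecules of the two sides at ωB97X-D/def2-TZVP//B3LYP-D3(BJ)/def2-SVP in the gas phase. Going from B3LYP-D3(BJ)/def2-SVP to ωB97X-D/def2-TZVP//B3LYP-D3(BJ)/def2-SVP, in electronic energy in the gas phase, raises the barrier, counted from the reactant at its lowest located minimum, by 5.4 kcal/mol.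

What does the remaining one say? The calculation arrives at a barrier in electronic energy above the reactant at its lowest located minimum at ωB97M-V/def2-TZVP//B3LYP-D3(BJ)/def2-SVP in the gas phase that comes to 58.7 kcal/mol. For the two sides there is a 46.1 kcal/mol reaction energy in electronic energy between the separate, relaxed molecules of the two sides at ωB97M-V/def2-TZVP//B3LYP-D3(BJ)/def2-SVP in the gas phase. Going from B3LYP-D3(BJ)/def2-SVP to ωB97M-V/def2-TZVP//B3LYP-D3(BJ)/def2-SVP, in electronic energy in the gas phase, raises the barrier, counted from the reactant at its lowest located minimum, by 6.3 kcal/mol.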